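Bonds to make and break in `C/[N:7]=[C:6](\c1ccc(C(=O)C(F)(F)F)cc1)[N:4]=[N+:8]=[N-:3]>>C[n:7]1[c:6](-c2ccc(C(=O)C(F)(F)F)cc2)[n:4][n:8][n:3]1`: N7-N3 forms, and that is the one new bond. C6-N4 gains double-bond character. N7-C6 and N4-N8, drawn double on the left, and N8-N3, out at the end of the azide chain, all turn into ring bonds on the right. As drawn, no bond breaks. N3 is the terminal nitrogen of the azide, and N7 carries the methyl group. The chain N7, C6, N4, N8, N3 is five atoms long, so joining its two ends gives a five-membered ring. The aryl ring on C6, with its trifluoroacetyl group, and the methyl group on N7 stay in place as substituents, and none of their bonds is among those that change.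

As drawn, from left to right, this step is an azide-tetrazole ring closure.

The saddle point and the minima on both sides were optimised at B3LYP-D3(BJ)/def2-SVP in the gas phase. The other two levels, B3LYP/6-31G(d) and M06-2X/6-311+G(d,p), are single points on those structures. Questions to keep in view: how high is the barrier at the level of the geometry? What does each single point give for this saddle point? What is the reaction energy at each level? How far does each single point sit from the geometry's own barrier, and in which direction?

What follows is electronic energy at B3LYP-D3(BJ)/def2-SVP in the gas phase wherever nothing else is named, with each barrier counted from the reactant at its lowest located minimum.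

The starting value for this saddle point is a barrier in electronic energy above the reactant at its lowest located minimum at B3LYP-D3(BJ)/def2-SVP in the gas phase that comes to 13.2 kcal/mol. The first single point gives the step a barrier in electronic energy above the reactant at its lowest located minimum at B3LYP/6-31G(d)//B3LYP-D3(BJ)/def2-SVP in the gas phase that comes to 12.3 kcal/mol. The second single point gives it a barrier in electronic energy above the reactant at its lowest located minimum at M06-2X/6-311+G(d,p)//B3LYP-D3(BJ)/def2-SVP in the gas phase that comes to 15.8 kcal/mol.

Now the two ends of the step, reactant and product. The optimised structures come to a reaction energy of -17.8 kcal/mol in electronic energy between the separate, relaxed molecules of the two sides at B3LYP-D3(BJ)/def2-SVP in the gas phase. The first single point gives a reaction energy of -20.2 kcal/mol in electronic energy between the separate, relaxed molecules of the two sides at B3LYP/6-31G(d)//B3LYP-D3(BJ)/def2-SVP in the gas phase. The second gives a reaction energy of -21.2 kcal/mol in electronic energy between the separate, relaxed molecules of the two sides at M06-2X/6-311+G(d,p)//B3LYP-D3(BJ)/def2-SVP in the gas phase.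

Last, each single point set against the level of the geometry, in the same order. In electronic energy in the gas phase, the change from B3LYP-D3(BJ)/def2-SVP to B3LYP/6-31G(d)//B3LYP-D3(BJ)/def2-SVP moves the barrier, counted from the reactant at its lowest located minimum, by 1.0 kcal/mol, which counts as about the same. For the second single point, in electronic energy in the gas phase, the change from B3LYP-D3(BJ)/def2-SVP to M06-2X/6-311+G(d,p)//B3LYP-D3(BJ)/def2-SVP raises the barrier, counted from the reactant at its lowest located minimum, by 2.5 kcal/mol.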